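I start with what the forecaster had. It could see the structures and the bonds that change, along with the level, the medium and what was asked. It could see no number from the calculation: no energy, no length, no bond order. I take the same position and read the drawing.

The step is `CC[C:3]1(CC)[CH:6]=[CH:8][CH:7]=[CH:10][CH2:5][S:2]1(=O)=O>>CC[C:3](CC)=[CH:6]/[CH:8]=[CH:7]\[CH:10]=[CH2:5].O=[S:2]=O`.

As drawn, from left to right, this step is a cheletropic loss of sulfur dioxide from a 2,7-dihydrothiepine 1,1-dioxide to a hexa-1,3,5-triene whose middle double bond is cis along the chain.

Now I read the ring. The ring in the reactant has seven atoms. S2 carries two oxygens and is bonded to C3 and C5. From C3 the ring runs through C6, C8, C7 and C10 to reach C5. C3 carries two ethyl groups and no hydrogen. C5 is a methylene. The drawing puts double bonds at C6-C8 and C7-C10. Two bonds break: C3-S2 and C5-S2. In the drawn triene, C3-C6 rises to a double bond, and so do C8-C7 and C10-C5. C6-C8 drops to a single bond, and so does C7-C10. Sulfur leaves with both of its oxygens.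

I follow the forecaster next. The forecaster judged that the two breaking bonds would be unequal. It reasoned that the bond at the quaternary C3 would be the weaker one. It expected the two ethyl groups and the adjacent double bond to stabilise the character building up at C3. The forecaster concluded that C3-S2 would stretch considerably more than C5-S2. It expected both bonds to be clearly elongated. The forecaster pictured the stretching spread over both bonds, with partial rehybridization at both carbons. It concluded that the transition state would be central. The forecaster argued that a seven-membered ring should lose sulfur dioxide with less effort than a five-membered one. It reasoned that the conjugated triene and the departing small molecule should supply a driving force. It reasoned its way to one figure for the barrier and one length for each breaking bond.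

I leave the forecast there and turn to the calculation. What kind of saddle point is this? The calculation finds a single imaginary frequency of 311i cm-1. The path runs in one stage.

How long are the two bonds at the start? The optimised ring has C3-S2 at 1.93 Å at the reactant end of the path and C5-S2 at 1.84 Å.

How long are they at the saddle point? I read C3-S2 at 2.36 Å at the transition state. The forecast of 2.55 Å for C3-S2 was 0.19 Å too long. The other bond stands at C5-S2 at 2.36 Å. The forecast of 2.20 Å for C5-S2 was 0.16 Å too short. I set the two side by side. C3-S2 at the transition state, 2.36 Å, and C5-S2, 2.36 Å, are about the same.

How is the motion across the saddle point shared? C3-S2 makes up 47% of the stretching of the two breaking bonds in the imaginary mode, and C5-S2 makes up 53% of the stretching of the two breaking bonds in the imaginary mode.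

I turn from distances to the bonding itself. Charges are IAO charges and bond orders are Wiberg bond orders in the IAO basis, at B3LYP-D3(BJ)/def2-SVP. I begin with the pair that breaks. The bond order of C3-S2 at the transition state, 0.28, and that of C5-S2, 0.29, are about the same. The pair shows a synchronicity of 0.99 at the transition state.

What does the carbon chain do in the same step? It shows a C3-C6 bond order of 1.39 at the transition state, a C8-C7 bond order of 1.45 and a C10-C5 bond order of 1.47. Beside them stand a C6-C8 bond order of 1.40 and a C7-C10 bond order of 1.38.

Now the charges, each atom at both points. Sulfur shows a charge of 1.85 e on S2 at the reactant end of the path and a charge of 1.47 e on S2 at the transition state. The ethyl-bearing carbon shows a charge of -0.12 e on C3 at the reactant end of the path and a charge of 0.00 e on C3 at the transition state. The methylene end shows a charge of -0.43 e on C5 at the reactant end of the path and a charge of -0.33 e on C5 at the transition state.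

How far have the breaking bonds come? C3-S2 has covered 63% of the way to its product bond order, and C5-S2 has covered 62% of the way to its product bond order. The two breaking bonds have made 62% of their change in bond order on average. On where the saddle point sits along the path, the blind forecast that the transition state would be central does not hold: this is a late transition state.

The energy is the remaining question. I fix the convention now: unless something else is named, an energy here is an electronic energy at ωB97M-V/def2-TZVP on geometries from B3LYP-D3(BJ)/def2-SVP in the gas phase, and a barrier is counted from the minimum at the reactant end of the path. The two ends of the path are separated by a reaction energy of 16.2 kcal/mol in electronic energy between the minima at the two ends of the path at ωB97M-V/def2-TZVP//B3LYP-D3(BJ)/def2-SVP in the gas phase.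

How high is the climb? The calculation gives a barrier in electronic energy above the minimum at the reactant end of the path at ωB97M-V/def2-TZVP//B3LYP-D3(BJ)/def2-SVP in the gas phase that comes to 31.9 kcal/mol. The blind forecast of 27.0 kcal/mol for the barrier in electronic energy above the minimum at the reactant end of the path at ωB97M-V/def2-TZVP//B3LYP-D3(BJ)/def2-SVP in the gas phase was 4.9 kcal/mol too low.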